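`CS[C:5](=[S:6])[O:1][CH2:8][CH2:2]CC#N>>CS[C:5]([SH:6])=[O:1].N#CC[CH:2]=[CH2:8]`

`CS[C:5](=[S:6])[O:1][CH2:8][CH2:2]F>>CS[C:5]([SH:6])=[O:1].F[CH:2]=[CH2:8]`

Each of the two reactions drawn here, read from left to right, is a Chugaev elimination.

Common to the cyanomethyl member and the fluoro member is the xanthate end of the molecule: a thiocarbonyl carbon, C5, bears a methylthio group, the doubly bonded sulfur S6 and the oxygen O1. O1 is joined to the methylene carbon C8, and C8 to C2, which carries the hydrogen H2. In both members H2-S6 forms, H2-C2 breaks and C8-O1 breaks. C2-C8 rises to a double bond, O1-C5 rises to a double bond, and C5-S6 drops to a single bond. At the transition state, the reacting atoms form a ring of six atoms: H2, S6, C5, O1, C8 and C2. The one group that is changed stands on C2, the atom whose bond to H2 breaks: a cyanomethyl group in the cyanomethyl member, a fluoro group in the fluoro member. In the cyanomethyl group, a methylene carbon links the cyano group to C2. One product is common to both members: a dithiocarbonate in which C5 bears the methylthio group, the carbonyl oxygen O1 and the thiol sulfur S6 with the former H2. The other product is an alkene with its double bond at C2-C8: allyl cyanide from the cyanomethyl member, vinyl fluoride from the fluoro member.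

A gap is called only where it is larger than 1.0 kcal/mol; the zero of both barriers is the reactant at its lowest located minimum; each structure is optimised at B3LYP-D3(BJ)/def2-SVP, and the harmonic frequencies are computed on it at the same level; the level B3LYP-D3(BJ)/def2-SVP and the gas phase apply to every barrier here; 298.15 K and 1 atm, ideal gas, are the conditions of the free energies.

In electronic energy, the cyanomethyl member has a barrier of 41.0 kcal/mol and the fluoro member one of 44.0 kcal/mol: the cyanomethyl member has the lower barrier, by 3.0 kcal/mol.

In free energy one finds a barrier of 35.1 kcal/mol for the cyanomethyl member and of 38.5 kcal/mol for the fluoro member; the cyanomethyl member's is the lower by 3.4 kcal/mol.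

The barriers move by -5.9 kcal/mol for the cyanomethyl member and by -5.5 kcal/mol for the fluoro member between electronic energy and free energy; the gap, the fluoro member's barrier less the cyanomethyl member's, goes from +3.0 kcal/mol to +3.4 kcal/mol: a move of 0.4 kcal/mol.

Across 75 counted pairs of 92 reactions in this class, the median size of a barrier's move is 5.2 kcal/mol, that of a gap's move 0.6 kcal/mol; 1.2 kcal/mol or less is the move of eight gaps in ten; 56 of the pairs have a gap that is called in electronic energy: in free energy the order is kept in 46 of these, turned round in none and too close to call in 10; this pair is one of those counted.

With a further pair of the class in view, the gap in electronic energy carries over to free energy as it is, within 1.2 kcal/mol in eight cases of ten; a single barrier is another matter: its median move, 5.2 kcal/mol, is at least twice the gap's, 0.6 kcal/mol; the 1.2 kcal/mol comes from the spread of the gaps' moves and says nothing of the error of the harmonic treatment.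

The gap of this pair moves by 0.4 kcal/mol, which lies within the 1.2 kcal/mol that covers eight cases of ten; the pair's order holds: the cyanomethyl member has the lower barrier in electronic energy and in free energy.

How often such an estimate holds was counted on some computed cases of the class; for further cases it may hold less often.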